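Reading `O=[C:5]=[CH:9]/[CH:1]=[CH:3]\[CH:7]=[CH:8]\c1ccccn1>>O=[C:5]1[CH:9]=[CH:1][CH:3]=[CH:7][C@@H:8]1c1ccccn1` for the bonds to be made and broken, C5-C8 is the one to make, and the remaining work lies in C9-C1, C3-C7, C5-C9, C1-C3 and C7-C8, which change order. As drawn, from left to right, this step is a six-electron ring closure of a dienylketene to a cyclohexa-2,4-dienone.

The reactant is an open chain of six carbons with a ketene at one end. C5 carries the oxygen through a double bond and has a second double bond to C9. It bears no hydrogen. From C9 the chain runs through a single bond to C1, a double bond to C3, a single bond to C7 and a double bond to C8. C9, C1, C3 and C7 each bear one hydrogen. The C1-C3 double bond is drawn cis, with C9 and C7 on the same side, and the C7-C8 double bond is drawn trans, with C3 and the pyridine ring on opposite sides. C8, the other end of the chain, bears one hydrogen and the pyridine ring, attached through the ring carbon next to the ring nitrogen.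

The two chain ends join as C5-C8 forms. C5-C9 drops to a single bond, C9-C1 rises to a double bond, C1-C3 drops to a single bond, C3-C7 rises to a double bond and C7-C8 drops to a single bond. The chain is cut nowhere, and the pyridine ring is the same on both sides of the arrow. What is new in the product is a six-membered ring of carbons, with C5 now a ring ketone carbon and C8 a stereocentre, drawn as one configuration, that holds its hydrogen and the pyridine ring.

Geometries from B3LYP-D3(BJ)/def2-SVP; on them electronic energies in the gas phase, barriers from the reactant at its lowest located minimum. This step's barrier reads 14.4 kcal/mol at B3LYP/def2-SVP and 10.9 kcal/mol at B3LYP-D3(BJ)/def2-SVP, a move by -3.5 kcal/mol. Of its class 66 steps are computed alike: for them that move has a median of -1.8 kcal/mol, and eight of ten lie between -3.5 kcal/mol and -1.3 kcal/mol: this step lies at the lower edge of that span. Add the class's median to a barrier at B3LYP/def2-SVP: in eight of ten or more of these steps the sum lay within 1.7 kcal/mol of the barrier at B3LYP-D3(BJ)/def2-SVP; on a next step of the class allow for as much. For this step the sum is 12.6 kcal/mol and the barrier at B3LYP-D3(BJ)/def2-SVP 10.9 kcal/mol: 1.7 kcal/mol apart, within the allowance; with nothing added the two barriers lie 3.5 kcal/mol apart; this step is itself among the 66 steps counted.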